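Start with the drawing: `C[C@:4]12[CH:6]=[CH:1][C@H:8]([O:10][C:5]1=O)[CH:2]=[C:11]2CO>>C[c:4]1[cH:6][cH:1][cH:8][cH:2][c:11]1CO.O=[C:5]=[O:10]`. C4 carries the methyl group and is joined to C5, the carbonyl carbon of the lactone bridge. Next to C4 stands C11, which carries the hydroxymethyl group. C8 has one hydrogen and holds O10, the bridge oxygen, and O10 is joined to C5. The ring double bonds are drawn at C6-C1 and C11-C2. The step drawn here, read from left to right, is a retro-Diels-Alder loss of carbon dioxide from the bicyclic adduct of a 2-pyrone and an alkyne. Two bonds break, C4-C5 and C8-O10. What leaves is `O=C=O`, and what stays is `Cc1ccccc1CO`, with a benzene ring.

From the structures one would expect a single stage, because the two breaking bonds should sit at opposite ends of one cyclic electron shift. No intermediate should be stable once either bond is partly gone. The forecaster reasoned that C8-O10 should stretch first, since charge could drift onto the ester oxygens and the ring could spread a cation-like charge from C8. It expected C4-C5 to go next, since breaking that bond first would leave a poorly stabilized acyl-type fragment. The forecaster judged that the saddle should lie midway, since both bonds would have to stretch well before the new ring paid anything back. The forecaster expected a barrier lowered by the gain of the benzene ring and by the methyl-bearing C4 weakening C4-C5.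

Now the path. For the numbers along the way, energies are given in electronic energy at B3LYP-D3(BJ)/def2-SVP in the gas phase, unless something else is named, and a barrier is counted from the minimum at the reactant end of the path. Likewise, the bond orders are of Wiberg's kind, in the IAO basis. Take the two breaking bonds, C4-C5 and C8-O10, at one point of the path: at 26% of the stretch of the path in which the bonds change the electronic energy at B3LYP-D3(BJ)/def2-SVP in the gas phase is 12.7 kcal/mol above the minimum at the reactant end of the path, with C4-C5 at 1.71 Å (bond order 0.72), C8-O10 at 1.84 Å (0.56).

Where does the transition state lie? The transition state lies at 34% of the stretch of the path in which the bonds change. The blind forecast that the transition state would be central does not hold: judged by how far the bond changes have come at the transition state, 39% on average (under 40% early, over 60% late), the transition state is early; the per cent of the stretch says where it lies on the way, which is another measure.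

How high is the saddle? The climb comes out as a barrier of 18.5 kcal/mol in electronic energy above the minimum at the reactant end of the path at ωB97M-V/def2-TZVP//B3LYP-D3(BJ)/def2-SVP in the gas phase, beside a barrier of 13.6 kcal/mol in electronic energy above the minimum at the reactant end of the path at B3LYP-D3(BJ)/def2-SVP in the gas phase. The blind forecast of 28.0 kcal/mol for the barrier in electronic energy above the minimum at the reactant end of the path at B3LYP-D3(BJ)/def2-SVP in the gas phase came out 14.4 kcal/mol too high.

Do C4-C5 and C8-O10 change together or one after the other? At the transition state, C4-C5 is less advanced than C8-O10. Along the stretch, C8-O10 reaches half of its change at 34% of the stretch of the path in which the bonds change, and C4-C5 reaches half of its change at 49% of that stretch. The blind forecast that C8-O10 would change before C4-C5 along the path has the numbers leaning for it: they put C8-O10 ahead, though not by enough on every measure for a firm call. As for the form of the path, the forecast that the path would run in one stage holds: the path has a single stage.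

Then C4-C5 and C8-O10 are read once more: at 78% of the stretch of the path in which the bonds change the electronic energy at B3LYP-D3(BJ)/def2-SVP in the gas phase is 11.1 kcal/mol below the minimum at the reactant end of the path, with C4-C5 at 2.19 Å (bond order 0.17), C8-O10 at 2.25 Å (0.06). The point at 78% of that stretch is not the path's end: its energy stands 42.6 kcal/mol above the minimum at the product end of the path. For the whole step the calculation gives a -53.7 kcal/mol reaction energy in electronic energy between the minima at the two ends of the path at B3LYP-D3(BJ)/def2-SVP in the gas phase.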